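`O=C[C:9](CCC/[CH:2]=[CH:3]/[CH:4]=[CH2:5])=[CH2:8]`

C5-C8 and C2-C9 are the bonds to be made in `O=C[C:9](CCC/[CH:2]=[CH:3]/[CH:4]=[CH2:5])=[CH2:8]>>O=C[C@:9]12CCC[C@@H:2]1[CH:3]=[CH:4][CH2:5][CH2:8]2`. C3-C2 drops to a single bond, C5-C4 drops to a single bond, C8-C9 drops to a single bond, and C4-C3 rises to a double bond. As drawn, from left to right, this step is an intramolecular Diels-Alder reaction. The reactant is an open-chain aldehyde. Its conjugated diene runs from C2 through C3 and C4 to C5, a methylene end. Its separate alkene is C8-C9, with C8 as a methylene end and the formyl group on C9. A tether of three methylene groups joins C9 to C2. The product is a bicyclic aldehyde in which a six-membered ring and a five-membered ring share one bond. That shared bond is the new C2-C9, and the tether completes the ring that holds no double bond. The new C5-C8 closes the other ring, which contains C4-C3 as its double bond. In the product, C9 carries the formyl group, C8, C2 and the tether. C2 carries one hydrogen, C3, C9 and the tether, while C5 and C8 are both methylene groups. Electronic energies in the gas phase are used throughout; both levels are run on one set of geometries, from B3LYP-D3(BJ)/def2-SVP; reaction energies are differences between the reactant and the product, each at its lowest located minimum. This step's reaction energy reads -25.6 kcal/mol at B3LYP-D3(BJ)/def2-SVP and -29.7 kcal/mol at ωB97M-V/def2-TZVP: the reaction energy shifts by -4.1 kcal/mol. Among the 360 steps counted for this class, the median shift is -3.7 kcal/mol, with eight of ten between -4.9 kcal/mol and -2.0 kcal/mol; among those counted, this step lies inside that span. On a further step of the class, the class's rule gives its reaction energy at ωB97M-V/def2-TZVP as the one at B3LYP-D3(BJ)/def2-SVP less 3.7 kcal/mol, give or take 1.7 kcal/mol, as far as that span reaches from the median; the margin is on the shift between the two levels alone, not on how accurate either level is. On this step: -25.6 kcal/mol less 3.7 kcal/mol gives -29.3 kcal/mol; the value computed at ωB97M-V/def2-TZVP is -29.7 kcal/mol, a gap of 0.4 kcal/mol, inside the margin.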